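Notes on one step, for later.

What the forecaster could see: the drawn structures, the bonds that change, the level and the medium. What it could not see: any number of the calculation.

The step: `CC(C)/[CH:1]=[N+:5](/C)[CH2-:7].c1coc([C:9]#[CH:4])n1>>CC(C)[C@H:1]1[N:5](C)[CH2:7][CH:4]=[C:9]1c1ncco1`.

As drawn, from left to right, this step is a 1,3-dipolar cycloaddition of an azomethine ylide to an alkyne.

Partner A is `[CH2-:7]/[N+:5](C)=[CH:1]\C(C)C`, which bears C1, N5 and C7, and partner B is `[CH:4]#[C:9]c1ncco1`, which bears C4 and C9.

Reading the drawing atom by atom: in partner A, C1 bears an isopropyl group and one hydrogen, N5 bears a methyl group and the formal positive charge, and C7 is a methylene end with the formal negative charge. In partner B, C4 is the terminal alkyne carbon with its hydrogen, and C9 bears the oxazole ring. Two bonds form, C1-C9 and C7-C4. In the drawing C1-N5 drops to a single bond. The product is a five-membered ring of C1, N5, C7, C4 and C9, with a double bond drawn at C9-C4 and the oxazole ring still on C9.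

The forecaster reasoned that the ylide would be very reactive. The forecaster argued that the alkyne carbons would have to bend while the new bonds formed, and that the isopropyl group at C1 would add cost. The forecaster judged that the reactive ylide and a strongly exothermic step would work against these costs, and that a figure for the barrier could be reached from this balance. The forecaster expected an early transition state with both forming bonds long, since the step should release a lot of energy. The forecaster reasoned that the occupied orbital of the ylide would be largest on C7 and that the empty orbital of the alkyne would be largest on C4. C7-C4 should therefore be the shorter of the two at the transition state. C1-C9 should stay the longer one, for orbital reasons and with the isopropyl group on C1 in the way.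

Now the calculation. The optimised saddle point has C7-C4 at 2.36 Å at the transition state.

The forecast of 2.25 Å for C7-C4 is 0.11 Å shorter than the calculated value and counts as a hit.

On the other side of the ring the structure has C1-C9 at 2.80 Å.

The forecast of 2.60 Å for C1-C9 is 0.20 Å shorter than the calculated value.

For scale, the two new bonds finish with C7-C4 at 1.51 Å at the product end of the path and C1-C9 at 1.53 Å.

Next, bond orders and charges. By bond order is meant the Wiberg bond order in the IAO basis, by charge the IAO charge, at B3LYP-D3(BJ)/def2-SVP. The two forming bonds carry a C7-C4 bond order of 0.26 at the transition state and a C1-C9 bond order of 0.12. The bonds drawn in the partners sit at a C1-N5 bond order of 1.41, a C7-N5 bond order of 1.29 and a C9-C4 bond order of 2.56. C7-C4 stands at 22% of its change in bond order, and C1-C9 stands at 9% of its change in bond order. On average the two forming bonds stand at 15% of their change in bond order, alongside a synchronicity of 0.60 at the transition state.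

The blind forecast that the transition state would be early holds: the saddle point is early.

Charge moves between the partners as well: partner A has given up 0.24 e of charge at the transition state, and partner B has taken up 0.24 e of charge at the transition state.

Then the energies. Unless something else is named, an energy here is an electronic energy with zero-point energy at ωB97M-V/def2-TZVP on geometries from B3LYP-D3(BJ)/def2-SVP in the gas phase and a barrier is counted from the complex of the two partners. Getting each partner into its saddle-point geometry has a price: the electronic distortion energy of partner A at B3LYP-D3(BJ)/def2-SVP in the gas phase, 4.1 kcal/mol, and that of partner B, 4.8 kcal/mol, are about the same. Set against this price stands an electronic interaction energy of -17.3 kcal/mol between the two distorted partners at the transition state at B3LYP-D3(BJ)/def2-SVP in the gas phase. For the whole step the calculation has a reaction energy of -79.6 kcal/mol at ωB97M-V/def2-TZVP//B3LYP-D3(BJ)/def2-SVP in the gas phase, in electronic energy with zero-point energy, between the minima at the two ends of the path.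

The climb to the saddle point comes out as a barrier of 4.2 kcal/mol at ωB97M-V/def2-TZVP//B3LYP-D3(BJ)/def2-SVP in the gas phase, in electronic energy with zero-point energy, above the complex of the two partners.

The blind forecast of 12.0 kcal/mol for the barrier in electronic energy with zero-point energy above the complex of the two partners at ωB97M-V/def2-TZVP//B3LYP-D3(BJ)/def2-SVP in the gas phase lies 7.8 kcal/mol over the calculated value.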